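I start from the drawing: `CC(=O)[C:9]#[N+:7][O-:2].CC(C)N(C)[C:6]#[N:1]>>CC(=O)[c:9]1[n:7][o:2][c:6](N(C)C(C)C)[n:1]1`. I read the left partner atom by atom. C9 carries an acetyl group and is triply bonded to N7. N7 bears a positive charge and holds O2, which bears a negative charge. In the right partner, C6 is triply bonded to N1. C6 also bears an amino nitrogen with one methyl group and one isopropyl group. As drawn, from left to right, this step is a 1,3-dipolar cycloaddition of a nitrile oxide to a nitrile. Two new bonds are needed, C9-N1 and O2-C6. The product is a ring of five atoms, with the acetyl group on C9 and the amino group on C6.

Now the energy, and I set out what is open. How high is the climb to the saddle point? From which starting point do I count it? How far does the number move when I change the method on the same geometries? Where does the step end?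

I fix the convention now. What follows is electronic energy at ωB97M-V/def2-TZVP on geometries from B3LYP-D3(BJ)/def2-SVP in the gas phase wherever nothing else is named, with each barrier counted from the separated molecules. The opening number I write down is a barrier in electronic energy above the separated molecules at ωB97M-V/def2-TZVP//B3LYP-D3(BJ)/def2-SVP in the gas phase that comes to 10.3 kcal/mol. Beside it I write a barrier in electronic energy above the complex of the two partners at ωB97M-V/def2-TZVP//B3LYP-D3(BJ)/def2-SVP in the gas phase that comes to 18.6 kcal/mol. How far apart do the two zeros lie? Counted from the complex of the two partners the barrier in electronic energy at B3LYP-D3(BJ)/def2-SVP in the gas phase is 11.1 kcal/mol higher than counted from the separated molecules. Keep basis-set superposition in mind: with a double-zeta basis, partners that sit close use each other's basis functions, so the complex and the saddle point both come out a few kcal/mol too low relative to the separated molecules.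

That settles my second question, and I move to the third. I keep the geometries and change the method. On the geometries optimised at B3LYP-D3(BJ)/def2-SVP, the saddle point's and those of the minima on both sides, the barrier in electronic energy above the separated molecules in the gas phase comes to 5.6 kcal/mol at B3LYP-D3(BJ)/def2-SVP, 10.5 kcal/mol at B3LYP/6-31G(d), 9.2 kcal/mol at B3LYP-D3(BJ)/def2-TZVP, 6.1 kcal/mol at PBE0-D3(BJ)/def2-SVP and 10.3 kcal/mol at ωB97M-V/def2-TZVP. I take the shifts one at a time. In electronic energy in the gas phase, the change from B3LYP-D3(BJ)/def2-SVP to B3LYP/6-31G(d)//B3LYP-D3(BJ)/def2-SVP raises the barrier, counted from the separated molecules, by 4.9 kcal/mol. Next, in electronic energy in the gas phase, the change from B3LYP-D3(BJ)/def2-SVP to B3LYP-D3(BJ)/def2-TZVP//B3LYP-D3(BJ)/def2-SVP raises the barrier, counted from the separated molecules, by 3.6 kcal/mol. Then, in electronic energy in the gas phase, the change from B3LYP-D3(BJ)/def2-SVP to PBE0-D3(BJ)/def2-SVP//B3LYP-D3(BJ)/def2-SVP moves the barrier, counted from the separated molecules, by 0.5 kcal/mol, which counts as about the same.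

Only the end of the path remains. I note a -50.6 kcal/mol reaction energy in electronic energy between the minima at the two ends of the path at B3LYP-D3(BJ)/def2-SVP in the gas phase. I also record a -57.6 kcal/mol reaction energy in electronic energy between the minima at the two ends of the path at ωB97M-V/def2-TZVP//B3LYP-D3(BJ)/def2-SVP in the gas phase.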